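Student: When this amide gives up a hydrogen molecule and closes a small ring, which bonds go when, and how high is the climb?

Start with what the drawing shows. The reactant is `NC(=O)COC=O`, with labels `O=CO[CH2:9][C:8](=[O:1])[NH2:7]`. C9 is a methylene carbon that carries H9. On one side it is bonded to the oxygen of a formate ester group, on the other to the amide carbon C8. C8 bears the carbonyl oxygen O1 and the nitrogen N7, and N7 carries H7. The products are `[H][H]` and `[H]/[N:7]=[C:8]1\[O:1][C@@H:9]1OC=O`. Four bonds change as drawn. C9-H9 breaks, N7-H7 breaks, H7-H9 forms and O1-C9 forms. The new O1-C9 bond closes a ring of three atoms, O1, C8 and C9, with N7 outside it. The reacting atoms H7, H9, C9, C8, N7 and O1 make up a ring of six atoms at the transition state.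

What would one expect from the structures alone? A forecaster reasoned that the product is unfavourable in every respect, with its small ring and its lost amide character. It reasoned that the ester group should make H9 a poor hydride partner, and that the amide nitrogen should give up H7 reluctantly. A very high barrier was therefore expected, and a transition state that should look like the products. On the sequence, the forecaster thought that the polar N7-H7 bond should loosen while the carbon-hydrogen bond stays largely intact, so that N7-H7 would change before H7-H9. The forecaster pictured the ring closure as coming only once the hydrogen molecule would have left, so that the path should run in two stages through one transition state.

Now walk along the path. Two conventions are needed. On energies, what follows is electronic energy at B3LYP-D3(BJ)/def2-SVP in the gas phase wherever nothing else is named, with each barrier counted from the minimum at the reactant end of the path. On bonding, by bond order is meant the Wiberg bond order in the IAO basis, by charge the IAO charge.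

Look at the start of the stretch, and there at the distance between the two hydrogens and at the two bonds that hold them. The calculation finds that at 3% of the stretch of the path in which the bonds change the electronic energy at B3LYP-D3(BJ)/def2-SVP in the gas phase is 52.3 kcal/mol above the minimum at the reactant end of the path, with H7-H9 at 1.40 Å (bond order 0.06), O1-C9 at 2.18 Å (0.07), C9-H9 at 1.41 Å (0.82), N7-H7 at 1.09 Å (0.82).

Next, look at the same four bonds at the top of the profile, and ask in particular where the oxygen stands relative to C9. According to the calculation, at 32% of that stretch the energy is 101.5 kcal/mol, with H7-H9 at 0.88 Å (bond order 0.64), O1-C9 at 2.10 Å (0.31), C9-H9 at 1.86 Å (0.19), N7-H7 at 1.61 Å (0.22). The guess that the carbon-hydrogen bond would stay largely intact while N7-H7 loosens does not hold: C9-H9 has weakened at least as much by this point.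

That point is the saddle point, and the climb to it comes out in the calculation as a 101.5 kcal/mol barrier in electronic energy above the minimum at the reactant end of the path at B3LYP-D3(BJ)/def2-SVP in the gas phase. A second level on the same geometries gives a 106.5 kcal/mol barrier in electronic energy above the minimum at the reactant end of the path at ωB97M-V/def2-TZVP//B3LYP-D3(BJ)/def2-SVP in the gas phase. On the height, the blind forecast of 90.0 kcal/mol for the barrier in electronic energy above the minimum at the reactant end of the path at B3LYP-D3(BJ)/def2-SVP in the gas phase came out 11.5 kcal/mol too low.

Where does the saddle point lie by the bond changes themselves? On that question, the blind forecast that the transition state would be late holds: judged by how far the bond changes have come, the transition state is late.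

Do the bonds change one after the other? For the ring closure the calculation has an answer: along the path O1-C9 lags behind H7-H9. The bond from carbon to hydrogen can be set against the ring closure too: along the path C9-H9 changes before O1-C9. On the two bonds that involve H7, the blind forecast that N7-H7 would change before H7-H9 along the path has the numbers leaning in its favour: the bond orders at the saddle point put N7-H7 ahead, though not by enough on every measure for a firm call. On the shape of the path, the forecast that the path would run in two stages does not hold: along the path the bonds change in one stage.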